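The drawing, with its reacting atoms labelled: `Fc1cc[c:2]([N+:3]#[C-:1])cc1>>Fc1cc[c:2]([C:1]#[N:3])cc1`. As drawn, from left to right, this step is a rearrangement of an isocyanide to a nitrile.

On the left, the group on the ring carbon C2 is the isocyanide group, attached through its nitrogen, N3. C2 is one of the six carbons of a benzene ring. Its two ring neighbours each carry a hydrogen, and so do the two carbons beyond them. The sixth ring carbon, straight across the ring from C2, carries a fluorine atom, three ring bonds from C2 in either direction. Nothing else sits on the ring.

N3 has two neighbours, C2 and C1, and it is joined to C1 by a triple bond. As drawn, N3 bears a formal plus charge and C1 a formal minus charge, and the two cancel, so the molecule is neutral overall. C1 is the end of the chain: N3 is its single neighbour, and it carries no hydrogen. Both structures hold the same atoms: seven carbons, four hydrogens, one nitrogen and one fluorine.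

Two bonds change, one forming and one breaking. C2-N3 breaks. C2-C1 forms. Both of these bonds involve the ring carbon C2. The carbon-nitrogen triple bond is drawn on both sides of the arrow, and the bonds of the ring and the bond to fluorine are drawn the same on both sides too.

The new bond in the product is C2-C1: C1 now bears the ring and the triple bond to N3, N3 is the end atom, and the formal charges are gone.

Counted from the reactant at its lowest located minimum; in this class one molecule passes through the saddle point; all at B3LYP-D3(BJ)/def2-SVP in the gas phase, the geometries and harmonic frequencies too. Zero-point energy is what a molecule's vibrations keep at absolute zero; a barrier takes in its change from starting point to saddle point. In electronic energy 41.9 kcal/mol, with zero-point energy 40.3 kcal/mol: this reaction's correction comes to -1.6 kcal/mol. Over 192 counted reactions of the class: a median of -1.6 kcal/mol, -1.8 kcal/mol to -1.6 kcal/mol for four in five. For a further reaction of the class: its electronic barrier less 1.6 kcal/mol, margin 0.2 kcal/mol: enough in at least four of five counted reactions. 41.9 kcal/mol less 1.6 kcal/mol leaves 40.3 kcal/mol; computed: 40.3 kcal/mol; the gap, 0.0 kcal/mol, lies inside the margin.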